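`O=[C:2]1[CH:1]=[CH:7][C@H:9]1c1cccnc1`

What happens to the ring opening of a four-membered ketone when the group on its saturated ring carbon is exchanged? The single change is that group, on C9: `O=[C:2]1[CH:1]=[CH:7][C@H:9]1c1cccnc1` carries the 3-pyridyl group there, and `O=[C:2]1[CH:1]=[CH:7][C@@H:9]1C(F)(F)F` carries the trifluoromethyl group. The ring atoms C2, C1 and C7 are the same in both, with the carbonyl oxygen on C2. The step, drawn for the 3-pyridyl member, is `O=[C:2]1[CH:1]=[CH:7][C@H:9]1c1cccnc1>>O=[C:2]=[CH:1]/[CH:7]=[CH:9]/c1cccnc1`, and for the trifluoromethyl member it is `O=[C:2]1[CH:1]=[CH:7][C@@H:9]1C(F)(F)F>>O=[C:2]=[CH:1]/[CH:7]=[CH:9]/C(F)(F)F`. C2-C9 breaks and the ring opens to a chain. In the same step C2-C1 rises to a double bond, C7-C9 rises to a double bond and C1-C7 drops to a single bond. The varied group sits directly on an atom that loses a bond.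

Several things are open. How high is the barrier with each group? How long is the breaking bond at each transition state? What charge do its two end atoms carry there, and where does each step end?

Start with the barrier. Unless something else is named, an energy here is an electronic energy at ωB97M-V/def2-TZVP on geometries from B3LYP-D3(BJ)/def2-SVP in the gas phase, and a barrier is counted from the reactant at its lowest located minimum. In the calculation, going from the 3-pyridyl member to the trifluoromethyl member raises the barrier in electronic energy above the reactant at its lowest located minimum at ωB97M-V/def2-TZVP//B3LYP-D3(BJ)/def2-SVP in the gas phase by 2.7 kcal/mol, from 23.4 kcal/mol to 26.1 kcal/mol.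

Now each transition state, beginning with the bond that has the varied group at one of its ends. How long is C2-C9 at that point? In the optimised structures, C2-C9 at the transition state of the 3-pyridyl member, 2.11 Å, and that bond at the transition state of the trifluoromethyl member, 2.12 Å, are about the same. What charges sit on its two ends? The bond orders are of Wiberg's kind, in the IAO basis and the charges are IAO charges, at B3LYP-D3(BJ)/def2-SVP. On C9, the atom that bears the group, the charge on C9 at the transition state of the 3-pyridyl member, -0.22 e, is more positive than that at the transition state of the trifluoromethyl member, -0.30 e. On C2, the carbonyl carbon at the other end of the breaking bond, the charge on C2 at the transition state of the trifluoromethyl member, 0.42 e, is more positive than that at the transition state of the 3-pyridyl member, 0.39 e. Where does each transition state stand on the path between reactant and product? The transition state is central in both members. Beyond it lies the open chain of each member, and the reaction energy in electronic energy between the reactant and the product, each at its lowest located minimum at ωB97M-V/def2-TZVP//B3LYP-D3(BJ)/def2-SVP in the gas phase for the 3-pyridyl member, -6.0 kcal/mol, and that for the trifluoromethyl member, -5.1 kcal/mol, are about the same. The calculation also has a second pair of barriers: the barrier in electronic energy above the reactant at its lowest located minimum at B3LYP-D3(BJ)/def2-SVP in the gas phase for the trifluoromethyl member, 23.5 kcal/mol, is higher than that for the 3-pyridyl member, 18.7 kcal/mol.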